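What becomes of the bonds in this step, and what can I carry from its reaction energy to a further step?

Start with the drawing, `COC[C:1]#[N+:8][N-:5][CH:7]=[C:10](C)[CH3:6]>>COC/[CH:1]=[N:8]/[N:5]=[CH:7]\[C:10](C)=[CH2:6]`: a methoxymethyl group sits on C1, and C10, next to the reacting methyl carbon C6, bears a second methyl group.

As drawn, from left to right, this step is a [1,6] shift of hydrogen from a methyl group, cis to the dipole on the far carbon of the vinyl group, to the nitrile carbon of an N-vinyl nitrile imine, giving an azine.

This shift is one of two rival steps of this nitrile imine, and this calculation does not show it to beat the other, ring closure to a 4H-pyrazole.

The reactant, `COC[C:1]#[N+:8][N-:5][CH:7]=[C:10](C)[CH3:6]`, is that nitrile imine: C1 is triply bonded to N8, N8 carries a formal positive charge, N5 carries a formal negative charge, and C7 is doubly bonded to C10. The product, `[CH2:6]=[C:10](C)/[CH:7]=[N:5]\[N:8]=[CH:1]\COC`, is that azine, a neutral molecule with no formal charges on any atom. Counting along the chain from C1 through N8, N5, C7 and C10 reaches C6 as the sixth atom, and these two chain ends are the carbons of the two bonds to H6. H6-C1 is the new bond, and it gives C1 its one hydrogen. H6-C6 breaks, and C6 becomes a methylene end. C6-C10 rises to a double bond. C7-N5 rises to a double bond as well. C10-C7 drops to a single bond. N8-C1 is drawn triple in the reactant and double in the product.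

Geometries, harmonic frequencies and energies are all computed at B3LYP-D3(BJ)/def2-SVP in the gas phase; a reaction energy here is the product side's energy less the reactant side's, taken between the reactant and the product, each at its lowest located minimum; the class is one in which one molecule becomes another.

The correction of this step is +0.6 kcal/mol: its reaction energy is -17.3 kcal/mol in electronic energy and -16.7 kcal/mol with zero-point energy.

With the count of molecules unchanged no vibration is won from free motion or lost to it; each vibration holds zero-point energy even at absolute zero, and the correction comes from how stiff the vibrations are on either side.

Over 17,607 computed steps of every class in which one molecule becomes another (up to 26 non-hydrogen atoms), the median of the corrections is 0.0 kcal/mol and four in five fall between -0.9 kcal/mol and +1.9 kcal/mol; so the rule by the count of molecules reads, for a step of no known class: its electronic reaction energy unchanged, with 1.9 kcal/mol as the margin.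

In this one class 99 steps are counted: median correction +0.7 kcal/mol, four fifths of them between +0.3 kcal/mol and +1.0 kcal/mol; this step's own correction lies inside that range.

For a further step of the class: add 0.7 kcal/mol to its electronic reaction energy to obtain the one with zero-point energy; margin 0.4 kcal/mol (how far that range reaches from its median: at least four in five of the counted steps stay within that margin); the margins told here describe the correction's spread, not the reaction energy's accuracy; 0.4 kcal/mol on a median correction of 0.7 kcal/mol: more than half: what the class adds for a further step is the direction of the correction more than a number.

This step by the count of molecules: -17.3 kcal/mol unchanged, against -16.7 kcal/mol from the calculation, a gap of 0.6 kcal/mol, inside the count's margin of 1.9 kcal/mol.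

The class's rule yields -17.3 kcal/mol plus 0.7 kcal/mol, that is -16.6 kcal/mol, and leaves 0.1 kcal/mol to the computed -16.7 kcal/mol: inside the class's margin of 0.4 kcal/mol; on this step the class's rule is the closer of the two.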